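`[CH:6]#[N+:9][CH2-:3].C[C:8](C)=[CH:7]C(F)(F)F`

Both reactions start from the same molecule, `[CH:6]#[N+:9][CH2-:3]`, in which N9 carries a formal positive charge and stands between C6, bound to it by a triple bond, and the methylene end C3, which carries a formal negative charge. The other reactant is an alkene. C8 bears two methyl groups, while C7 bears one hydrogen and the group that varies. In the trifluoromethyl member, `C[C:8](C)=[CH:7]C(F)(F)F`, that group joins C7 through the carbon holding the three fluorines. In the trifluoroacetyl member, `C[C:8](C)=[CH:7]C(=O)C(F)(F)F`, a carbonyl carbon stands directly on C7, with the three fluorines on the carbon beyond it. The reaction as drawn for the trifluoromethyl member is `[CH:6]#[N+:9][CH2-:3].C[C:8](C)=[CH:7]C(F)(F)F>>C[C:8]1(C)[CH2:3][N:9]=[CH:6][C@H:7]1C(F)(F)F`. C6-C7 forms and C3-C8 forms in the same step, C6-N9 drops to a double bond, and C7-C8 drops to a single bond. The products, `C[C:8]1(C)[CH2:3][N:9]=[CH:6][C@H:7]1C(F)(F)F` and `C[C:8]1(C)[CH2:3][N:9]=[CH:6][C@@H:7]1C(=O)C(F)(F)F`, each hold a five-membered ring. The change therefore sits on C7, an atom that gains a bond, and next to C8, the atom that gains the other new bond.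

The forecaster reasoned that the three-atom reactant would donate from its filled orbital into the empty orbital of the alkene. It expected the carbonyl to lower that empty orbital through conjugation. It argued that the trifluoromethyl group would withdraw only inductively and would offer no such conjugated orbital. The forecaster concluded that the trifluoroacetyl member should have the lower barrier, and it guessed a figure for the gap.

Unless something else is named, an energy here is an electronic energy at ωB97M-V/def2-TZVP on geometries from B3LYP-D3(BJ)/def2-SVP in the gas phase and a barrier is counted from the separated molecules. The blind forecast that the trifluoroacetyl member would have the lower barrier holds: the barrier in electronic energy above the separated molecules at ωB97M-V/def2-TZVP//B3LYP-D3(BJ)/def2-SVP in the gas phase for the trifluoroacetyl member, 4.2 kcal/mol, is lower than that for the trifluoromethyl member, 7.8 kcal/mol. As for the size of the gap, the blind forecast of 6.0 kcal/mol for the gap by which the trifluoroacetyl member would lie below the other, both barriers taken in electronic energy above the separated molecules at ωB97M-V/def2-TZVP//B3LYP-D3(BJ)/def2-SVP in the gas phase, came out 2.4 kcal/mol too large. In the calculation, the barrier in electronic energy above the separated molecules at ωB97M-V/def2-TZVP//B3LYP-D3(BJ)/def2-SVP in the gas phase of the trifluoroacetyl member lies 3.6 kcal/mol below that of the trifluoromethyl member. A second pair of barriers comes from the geometry optimisation itself: the barrier in electronic energy above the separated molecules at B3LYP-D3(BJ)/def2-SVP in the gas phase for the trifluoromethyl member, 4.3 kcal/mol, is higher than that for the trifluoroacetyl member, 0.5 kcal/mol.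

What do the two transition states look like? Charges are IAO charges and bond orders are Wiberg bond orders in the IAO basis, at B3LYP-D3(BJ)/def2-SVP. The trifluoroacetyl transition state is s-cis: the oxygen of the carbonyl lies on the same side of its bond to C7 as the double bond C7-C8. The varied group stands on C7. The bonds to ask about next are C6-C7, at that atom, and C3-C8, at its neighbour. The transition state is early in both members. C3-C8 and C6-C7 are about equally far along at the transition state of the trifluoromethyl member; at the transition state of the trifluoroacetyl member, C6-C7 is less advanced than C3-C8. On how evenly the two bonds change, the synchronicity at the transition state of the trifluoroacetyl member, 0.67, is smaller than that at the transition state of the trifluoromethyl member, 0.95. The two members are about the same in the mean share of their change in bond order that the two forming bonds have made, the charge on C3 and the charge on C7, all at the transition state.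

Where the step ends, the reaction energy in electronic energy between the separate, relaxed molecules of the two sides at ωB97M-V/def2-TZVP//B3LYP-D3(BJ)/def2-SVP in the gas phase for the trifluoroacetyl member, -69.5 kcal/mol, is higher than that for the trifluoromethyl member, -74.9 kcal/mol.

Back at the transition state, two carbons of the reacting framework remain to be compared. At C6 the pair shows a charge of -0.09 e on C6 at the transition state of the trifluoromethyl member and a charge of -0.07 e on C6 at the transition state of the trifluoroacetyl member. At C8, the carbon bearing the two methyl groups, the charge on C8 at the transition state of the trifluoromethyl member, 0.02 e, is more negative than that at the transition state of the trifluoroacetyl member, 0.06 e. Does the charge on C8 at the transition state go along with the barrier?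

In this pair the lower barrier in electronic energy above the separated molecules at ωB97M-V/def2-TZVP//B3LYP-D3(BJ)/def2-SVP in the gas phase goes with the more positive charge on C8 at the transition state.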